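What sits next to the metal in this step? Here is the whole step: `CC1(C)C[C:3](=[O:5])c2ccc(OCCNC3CCCC3)cc2O1.[IrH+:4]<-1<-2<-3<-45(<-[cH-]6[cH]4[cH]3[cH]2[cH]61)<-[NH:6](CC[O:7]5)C>>CC1(C)C[C@@H:3]([OH:5])c2ccc(OCCNC3CCCC3)cc2O1.[Ir+:4]<-1<-2<-3<-45([N:6](CC[O:7]5)C)<-[cH]5[cH]4[cH]3[cH]1[cH-]25`

At the start Ir4 bears cyclopentadienyl and an amino alkoxide. The amino alkoxide forms a five-membered ring with Ir4 through N6 and O7, and N6 carries a methyl group and H6, while H4 sits on the metal itself. The charges drawn on the metal and on its ring cancel, and the complex is neutral. What happens here is the reduction of a carbonyl group by an iridium hydride and the amine bound beside it. The partner is a ketone whose C3 lies in a six-membered ring fused to an aromatic ring, and that aromatic ring carries an ether chain ending in a cyclopentyl amine. The source of the geometries and energies is OrbMol v2 (a neural network potential). At the start and at the end the two molecules lie together as a single complex. As drawn, C3-H4 and O5-H6 form while Ir4-H4 and N6-H6 break. In the arrangement computed, the aromatic ring on C3 faces the ring ligand of Ir4.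

The forecaster saw the structures, the type of step, the method and a remark on the start, but no number. The forecaster pictured one concerted transfer outside the metal's own sphere, with the ketone staying off iridium: H4 left as a hydride for C3 while the polarised N6-H6 bond handed a proton to O5 across a six-membered ring. It took the start for a hydrogen-bonded encounter pair whose stabilisation the barrier had to give up, and it judged that the electron-rich ring ligand and the anionic O7 made the hydride a strong donor, which pointed to a low barrier. Against that it weighed the oxygen donors para and ortho to the carbonyl, which dulled C3 as an electrophile and whose conjugation the transfer sacrificed, and it allowed that arrangement some attractive contact with the ligand, partly offset by crowding from the fused ring. The forecaster judged the step mildly uphill, given strong iridium-hydride bonds and a stabilised conjugated ketone, towards an unsaturated amido complex with O7 and N6 donating into the vacant metal orbital and the alcohol still hydrogen-bonded to it. It reasoned that an uphill step put the saddle point somewhat late in hydride transfer, with the new carbon-hydrogen bond still clearly unfinished and the metal-hydride bond stretched only a little, as heavy-metal hydride bonds tend to be at such points.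

Now to what the calculation found. The hydride still bridges metal and carbon at the transition state, nearer to carbon, while the proton is on the move. Follow H4 first. At the start Ir4-H4 is 1.58 Å, at the transition state 1.95 Å. The guess for Ir4-H4 at the transition state, 1.73 Å, ended up 0.22 Å too short. C3-H4 is 1.23 Å at the saddle and 1.09 Å at the end. The guess of 1.50 Å for C3-H4 at the transition state ended up 0.27 Å too long. Now follow H6. At the start N6-H6 is 1.02 Å, at the saddle point 1.15 Å, and at the end O5-H6 is 0.97 Å. The saddle-point length of O5-H6 is left out, as the method fixes it less well. The remaining lengths and angles complete the picture. O5-C3 moves from 1.22 Å at the start to 1.32 Å at the saddle and to 1.42 Å at the end. Ir4-N6 stands at 2.09 Å at the saddle, against 2.14 Å at the start and 1.94 Å at the end, and Ir4-O7 is 2.05 Å at the start, 1.99 Å in the transition state and 1.97 Å at the end. The angle Ir4-H4-C3 is 150° in the transition state, and the angle N6-H6-O5 measures 170° at the saddle.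

Then the energies. OrbMol v2 aims to copy ωB97M-V/def2-TZVPD, and a small network trained at that level on like steps corrected its electronic energies. Electronic energies hold no zero-point energy, and a hydrogen moves in this step. The zero is the starting minimum, with gas-phase electronic energy. The step costs a climb of 24.7 kcal/mol to the saddle point. Only one starting arrangement and conformer of the partners was followed. On the barrier the forecaster said 10.0 kcal/mol, which is 14.7 kcal/mol too low. The second minimum sits 10.1 kcal/mol above the first, which leaves a barrier of 14.6 kcal/mol for the way back. The guess for end minus start, 4.0 kcal/mol, turned out 6.1 kcal/mol too low. The remaining steps of the cycle were left out.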